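In `C[SiH:9](C)[CH2:3]/[CH:8]=[CH:4]/c1cccc([N+](=O)[O-])c1>>C[SiH:9](C)[C@H:4](c1cccc([N+](=O)[O-])c1)[CH:8]=[CH2:3]`, the silicon atom Si9 carries two methyl groups and one hydrogen, and on the left of the arrow its fourth bond goes to the methylene carbon C3. C3 is joined by a single bond to C8, and C8 by a double bond to C4, so the three carbons form an allyl unit with silicon on one end. The double bond is drawn trans. C4, at the other end of that unit, carries one hydrogen and a benzene ring, and the ring has a nitro group in the meta position relative to C4. C8 carries a single hydrogen and no other group.

On the right of the arrow, silicon has a new carbon partner. Si9 is bonded to C4, the carbon that bears the ring, and C3 has become the terminal methylene carbon of a vinyl group attached to C4 through C8. Four different groups stand on C4 in the product: the hydrogen, the ring, the silyl group and the vinyl group. C4 is therefore a stereocentre, and the product is drawn as one enantiomer. Si9 and C8 are bonded on neither side of the arrow.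

The ring, its nitro group, the two methyl groups and the hydrogen on silicon appear on both sides unchanged, so reactant and product are isomers. Formal charges stand on the nitro group alone, on both sides, and the atoms of the allyl unit carry none. The silyl group thus passes from one end of the allyl unit to the other. How high is the saddle point of this transfer?

No structure was relaxed in a solvent: each number there rests on single points at the gas-phase geometries and is set against the gas phase; energies are electronic, at B3LYP-D3(BJ)/def2-SVP, the barrier counted from the minimum at the reactant end of the path; 0.5 kcal/mol or less counts as about the same. The calculation gives the silyl transfer a barrier of 46.6 kcal/mol in the gas phase. For acetonitrile, the conductor-like model lowers the barrier by 1.3 kcal/mol; SMD lowers it by 1.0 kcal/mol. For toluene, the conductor-like model lowers the barrier by 0.7 kcal/mol; SMD leaves it unchanged to the tenth of a kcal/mol: the second counts as about the same as in the gas phase. In the conductor-like model the barrier comes out 0.6 kcal/mol lower in acetonitrile than in toluene. Charges are IAO charges. The labelled atoms are Si9, C3, C8 and C4 of the silyl-bearing allyl unit as drawn, and at them Si9-C4 forms, Si9-C3 breaks, C3-C8 rises to a double bond and C8-C4 drops to a single bond. At the transition state the labelled atoms bear 0.16 e more charge, signs aside, than at the reactant end of the path. Of every 100 steps computed alike whose labelled atoms bear over 0.10 e more charge, signs aside, at the transition state, acetonitrile in the conductor-like model lowers the barrier in 62, leaves it about the same in 21 and raises it in 17: this step is one of the 62 with the lower barrier; in SMD acetonitrile lowers this step's barrier.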